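`CC[C:7]#[N+:8][N-:6]C.C1C[C:4](=[O:9])C1`

Step notes, read off the drawing. In the nitrile imine an ethyl group sits on C7 and a methyl group on N6; the chain runs C7, N8, N6, with a formal plus on N8 and a formal minus on N6. C7-N8 is drawn as a triple bond. The partner is cyclobutanone: C4 is its carbonyl carbon, bonded to O9 and to two methylene carbons of the four-membered ring, and O9-C4 is drawn as a double bond. The reaction as drawn: `CC[C:7]#[N+:8][N-:6]C.C1C[C:4](=[O:9])C1>>CC[C:7]1=[N:8][N:6](C)[C:4]2(CCC2)[O:9]1`. As drawn, from left to right, this step is a 1,3-dipolar cycloaddition of a nitrile imine to a carbonyl group.

The right-hand side is a single molecule, `CC[C:7]1=[N:8][N:6](C)[C:4]2(CCC2)[O:9]1`, and N8 and N6 carry no formal charge there. Two bonds form: C7-O9 and N6-C4. O9-C4 drops to a single bond, and C7-N8 is drawn as a double bond on the product side. The new five-membered ring reads C7, N8, N6, C4, O9. C4 is shared with the four-membered ring, which makes it a spiro centre, and it has four single bonds: to O9, to N6 and to the two methylene carbons.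

The geometries come from B3LYP-D3(BJ)/def2-SVP and stay the same at both levels; the comparison is of electronic energies in the gas phase; by reaction energy is meant the difference between the separate, relaxed molecules of the two sides. This step's reaction energy reads -52.1 kcal/mol at B3LYP-D3(BJ)/def2-SVP and -58.0 kcal/mol at ωB97M-V/def2-TZVP; the shift is -5.9 kcal/mol. Within the class, over 67 counted steps, the shift has a median of -5.9 kcal/mol, eight of ten from -7.6 kcal/mol to -4.9 kcal/mol; this step is among those counted and lies inside that span. For a further step in this class, the reaction energy at ωB97M-V/def2-TZVP is estimated as the one at B3LYP-D3(BJ)/def2-SVP less 5.9 kcal/mol, with a margin of 1.7 kcal/mol, that span's farthest reach from its median; the margin is on the shift between the two levels alone, not on how accurate either level is. On this step -52.1 kcal/mol less 5.9 kcal/mol gives -58.0 kcal/mol, which is the value computed at ωB97M-V/def2-TZVP to the tenth.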